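In `C[N@@+:5](c1cccc(Cl)c1)([CH2:6][C:7]#[CH:3])[O-:2]>>C[N:5](c1cccc(Cl)c1)[O:2][CH:3]=[C:7]=[CH2:6]`, which bonds change, and what barrier does the step carry?

C3-O2 has to be made and C6-N5 has to be broken. The step drawn here, read from left to right, is a [2,3] shift of propargylamine N-oxides to O-allenyl hydroxylamines. The reactant is an amine oxide, neutral overall, with two formal charges: N5 carries the positive one and O2 the negative one. Four different substituents stand on N5, and the drawing fixes its configuration: O2, a methyl group, a phenyl ring with chlorine in the meta position, and the methylene carbon C6. C6 is joined to C7, and C7 is joined by a triple bond to the terminal carbon C3, which bears one hydrogen. The atoms that have to meet are the two ends of the chain O2, N5, C6, C7, C3. C7-C6 rises to a double bond, and C3-C7, drawn triple in the reactant, is a double bond in the product. The product carries no formal charges: O2 links N5 to C3, the three carbons form an allene, C3 bears one hydrogen and C6 two, and N5 bears three substituents.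

The two barriers are taken from the reactant at its lowest located minimum; one level serves throughout, B3LYP-D3(BJ)/def2-SVP in the gas phase, for geometries and harmonic frequencies too; in this class one molecule passes through the saddle point. Vibrations keep half a quantum each even at absolute zero: the zero-point energy; its change on the way to the saddle point goes into the barrier. In electronic energy the barrier is 12.5 kcal/mol, with zero-point energy 10.9 kcal/mol: this step's correction comes to -1.6 kcal/mol. The median of the corrections over 36 counted steps of this class is -1.7 kcal/mol; between -1.8 kcal/mol and -1.6 kcal/mol lie four of five; the step told here lies at the upper end of that range. Taking 1.7 kcal/mol off the electronic barrier of each of these steps gave the one with zero-point energy to within 0.1 kcal/mol in at least four cases in five: the margin to keep. For this step the median correction gives 10.8 kcal/mol, the computed barrier 10.9 kcal/mol: a gap of 0.1 kcal/mol, inside the margin. On the same geometries the more reliable ωB97M-V/def2-TZVP gives this step an electronic barrier of 22.4 kcal/mol.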